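`C[CH2:7][OH:6].FC(F)[C:5](c1ccncc1)=[O:9]>>C[CH:7]=[O:6].FC(F)[C@H:5](c1ccncc1)[OH:9]`

`C[CH2:7][OH:6].COc1ccccc1[C:5](C(F)F)=[O:9]>>C[CH:7]=[O:6].COc1ccccc1[C@H:5](C(F)F)[OH:9]`

Each of the two reactions drawn here, read from left to right, is an uncatalysed transfer of two hydrogens from an alcohol to a carbonyl group.

Same in both: ethanol gives up the two hydrogens, and the partner is a ketone whose carbonyl carbon C5 carries a difluoromethyl group and is double-bonded to O9. In ethanol, C7 carries a methyl group, the oxygen O6 and the hydrogen H7, and H6 is the hydroxyl hydrogen on O6. The bond changes are identical for the two members. H7 moves from carbon to carbon: H7-C7 breaks and H7-C5 forms. H6 moves from oxygen to oxygen: O6-H6 breaks and H6-O9 forms. C7-O6 rises to a double bond, and C5-O9 drops to a single bond.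

The one group that changes is the ring on C5. It is bonded directly to that reacting carbon, which gains a bond to H7, so the change sits on a reacting atom. In the 4-pyridyl member the ring is six-membered with one nitrogen, attached through the ring carbon para to that nitrogen. In the 2-methoxyphenyl member it is a benzene ring with a methoxy group on the ring carbon next to the point of attachment.

Products: acetaldehyde from the ethanol in both members, and from the ketone a secondary alcohol, with C5 bearing the former H7, O9 with the former H6 on it, the difluoromethyl group and that member's ring.

Either member's barrier starts from the separated molecules; which barrier is the lower is said only for gaps over 1.0 kcal/mol; each structure is the one optimised at B3LYP-D3(BJ)/def2-SVP, whatever the level of its energy; the kind of energy and the medium stay the same throughout: electronic energy, in the gas phase. At M06-2X/def2-TZVP the calculation gives 25.1 kcal/mol for the 4-pyridyl member and 24.0 kcal/mol for the 2-methoxyphenyl member; between the two lies a gap of 1.1 kcal/mol, the 2-methoxyphenyl member being the lower. The 4-pyridyl member comes to a barrier of 25.9 kcal/mol at ωB97M-V/def2-TZVP, the 2-methoxyphenyl member to one of 24.6 kcal/mol; the 2-methoxyphenyl member's is the lower by 1.3 kcal/mol. Between M06-2X/def2-TZVP and ωB97M-V/def2-TZVP the two barriers move by +0.8 kcal/mol (the 4-pyridyl member) and +0.6 kcal/mol (the 2-methoxyphenyl member): the gap (the 2-methoxyphenyl member's barrier less the 4-pyridyl member's) goes from -1.1 kcal/mol to -1.3 kcal/mol and so moves by 0.2 kcal/mol. For the 250 pairs counted in this class, which 226 reactions make up, 1.3 kcal/mol is the median size of a barrier's move and 0.2 kcal/mol that of a gap's; eight of ten gaps move by 0.3 kcal/mol or less; where the gap is called at M06-2X/def2-TZVP, in 124 pairs, the order holds at ωB97M-V/def2-TZVP in 112, turns in none and is too close to call in 12; the count holds this pair too. Turning to a further pair of the class, the estimate of the gap at ωB97M-V/def2-TZVP is the gap at M06-2X/def2-TZVP, to within 0.3 kcal/mol in eight cases of ten; the barriers themselves move at least twice as far: 1.3 kcal/mol in the median against 0.2 kcal/mol; what is counted is how the change of level carries through a pair, not the error of either level. This pair's own move of the gap, 0.2 kcal/mol, lies within the 0.3 kcal/mol of eight in ten; the order of the two holds, with the 2-methoxyphenyl member the lower at M06-2X/def2-TZVP as at ωB97M-V/def2-TZVP.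

How often such an estimate holds was counted on some computed cases of the class; for further cases it may hold less often.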